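I keep staring at this step, `Cl[C:3]1=[CH:5]C[CH:1]=[CH:9]1.CC[C:2](C)=[S:8]>>CC[C@@:2]1(C)[C@H:1]2C[C@H:5]([C:3](Cl)=[CH:9]2)[S:8]1`: what has to happen, and how high is the barrier?

Start with the bonds. C1-C2 and C5-S8 are the two that form, and no drawn bond breaks. C2-S8 drops to a single bond, C1-C9 and C3-C5 each drop to a single bond, and C9-C3 rises to a double bond. The step drawn here, read from left to right, is a hetero-Diels-Alder reaction of a diene with a thiocarbonyl compound. Partner A is `Cl[C:3]1=[CH:5]C[CH:1]=[CH:9]1`, which bears C1, C3, C5 and C9, and partner B is `CC[C:2](C)=[S:8]`, which bears C2 and S8.

Now look at what sits on the reacting atoms. C3 carries the chlorine and is bonded to both C5 and C9, C1 and C5 are joined through the ring's methylene carbon, and C2 carries a methyl and an ethyl group. The open questions are these: how long are the new bonds at the transition state, how far has each come, and which partner gives electrons?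

At that saddle point the reacting atoms form an exo ring of six atoms, and the optimised structure has lengths of 2.26 Å for C1-C2 and 2.51 Å for C5-S8 at the transition state. One definition for what comes next: the bond orders are of Wiberg's kind, in the IAO basis and the charges are IAO charges, at B3LYP-D3(BJ)/def2-SVP. C1-C2 stands at 37% of its change in bond order at the transition state, and C5-S8 stands at 35% of its change in bond order. C1-C2 and C5-S8 are about equally far along at the transition state. Where between reactant and product does this point lie? The saddle point is early, and along the path the bonds change in one stage.

Which way does charge go? Partner A has given up 0.14 e of charge at the transition state, and partner B has taken up 0.14 e of charge at the transition state. The frontier orbitals come next: the gap from the HOMO of partner B to the LUMO of partner A at B3LYP-D3(BJ)/def2-SVP, 4.9 eV, is larger than the gap from the HOMO of partner A to the LUMO of partner B at B3LYP-D3(BJ)/def2-SVP, 4.3 eV.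

Now the height. What follows is electronic energy at ωB97M-V/def2-TZVP on geometries from B3LYP-D3(BJ)/def2-SVP in the gas phase, with each barrier counted from the separated molecules, wherever nothing else is named. The calculation gives a barrier of 10.1 kcal/mol in electronic energy above the separated molecules at ωB97M-V/def2-TZVP//B3LYP-D3(BJ)/def2-SVP in the gas phase. What does it cost to bend each partner into shape, and what comes back? In the calculation, the 13.1 kcal/mol of electronic energy to distort partner A, the 8.6 kcal/mol of electronic energy to distort partner B and the electronic interaction energy of -17.4 kcal/mol between them add up to the barrier of 4.3 kcal/mol in electronic energy above the separated molecules at B3LYP-D3(BJ)/def2-SVP in the gas phase. Where does the step end? It ends with a reaction energy of -28.8 kcal/mol in electronic energy between the separate, relaxed molecules of the two sides at ωB97M-V/def2-TZVP//B3LYP-D3(BJ)/def2-SVP in the gas phase.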